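The case under discussion is drawn as `C=C[N:3]=[N+:1]=[N-:2].CCO[C:4]1=[CH:6]CCC1>>C=C[N:3]1[N:1]=[N:2][C@:4]2(OCC)CCC[C@H:6]12`. On the azide, the inner nitrogen N3 carries a vinyl group, N1 is the central nitrogen, and N2 is the terminal atom. On the other partner, C4 and C6 are the two carbons of the double bond in a five-membered carbocycle. C4 carries the ethoxy group, and C6 carries one hydrogen. The step drawn here, read from left to right, is a 1,3-dipolar cycloaddition of an azide to an alkene. Two bonds form, N3-C6 and N2-C4, so the nitrogen with the vinyl group ends up on the ring carbon with the hydrogen, and the terminal nitrogen ends up on the carbon with the ethoxy group. N3-N1 drops to a single bond, and so does C6-C4.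

The saddle point and the minima on both sides were optimised at B3LYP-D3(BJ)/def2-SVP, and every other level discussed here is a single point on those geometries. At the saddle point, the reacting atoms form a ring of five atoms. Three questions remain open. How high is the barrier at the level of the optimisation? What do the other levels give for this one saddle point? And how large is each shift?

Energies are given in electronic energy at B3LYP-D3(BJ)/def2-SVP in the gas phase and a barrier is counted from the separated molecules, unless something else is named. The calculation arrives at a barrier that comes to 16.0 kcal/mol above the separated molecules, in electronic energy at B3LYP-D3(BJ)/def2-SVP in the gas phase. What remains once the dispersion term is taken out? On those geometries, the level with the term taken out gives a barrier that comes to 24.3 kcal/mol above the separated molecules, in electronic energy at B3LYP/def2-SVP//B3LYP-D3(BJ)/def2-SVP in the gas phase. A second functional on the first basis set returns a barrier that comes to 21.3 kcal/mol above the separated molecules, in electronic energy at ωB97X-D/def2-SVP//B3LYP-D3(BJ)/def2-SVP in the gas phase. That second functional on the second basis set yields a barrier that comes to 25.4 kcal/mol above the separated molecules, in electronic energy at ωB97X-D/def2-TZVP//B3LYP-D3(BJ)/def2-SVP in the gas phase.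

The two ends of the step form a separate question: where does the product stand against the reactants at each level? The optimisation level itself returns a reaction energy of -32.1 kcal/mol between the separate, relaxed molecules of the two sides, in electronic energy at B3LYP-D3(BJ)/def2-SVP in the gas phase. With the dispersion term taken out, the same geometries give a reaction energy of -23.8 kcal/mol between the separate, relaxed molecules of the two sides, in electronic energy at B3LYP/def2-SVP//B3LYP-D3(BJ)/def2-SVP in the gas phase. The second functional gives a reaction energy of -38.5 kcal/mol between the separate, relaxed molecules of the two sides, in electronic energy at ωB97X-D/def2-SVP//B3LYP-D3(BJ)/def2-SVP in the gas phase on the first basis set and a reaction energy of -32.3 kcal/mol between the separate, relaxed molecules of the two sides, in electronic energy at ωB97X-D/def2-TZVP//B3LYP-D3(BJ)/def2-SVP in the gas phase on the second.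

The shifts of the barrier can now be stated one at a time, beginning with the dispersion term. At B3LYP-D3(BJ)/def2-SVP, in electronic energy, the D3(BJ) dispersion term lowers the barrier, counted from the separated molecules, by 8.3 kcal/mol. For the second functional on the first basis set, in electronic energy in the gas phase, the change from B3LYP-D3(BJ)/def2-SVP to ωB97X-D/def2-SVP//B3LYP-D3(BJ)/def2-SVP raises the barrier, counted from the separated molecules, by 5.3 kcal/mol. For that functional on the second basis set, in electronic energy in the gas phase, the change from B3LYP-D3(BJ)/def2-SVP to ωB97X-D/def2-TZVP//B3LYP-D3(BJ)/def2-SVP raises the barrier, counted from the separated molecules, by 9.4 kcal/mol.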